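Start at the left of the drawing, where the ring is whole and every drawn bond of the reactant is in place: `CC(C)C[C@H:5]1[CH:6]=[CH:9][CH2:3][S@:2](=O)[O:4]1>>CC(C)C/[CH:5]=[CH:6]\[CH:9]=[CH2:3].O=[S:2]=[O:4]`. The step drawn here, read from left to right, is a retro-hetero-Diels-Alder loss of sulfur dioxide from a sultine to a diene.

Read the reactant round its ring of six atoms. C5 carries the isobutyl side chain and a hydrogen, and it is joined to O4 and to C6. C6 is double-bonded to C9, C9 is joined to the methylene carbon C3, C3 is joined to S2, and S2 closes the ring through O4. S2 also carries a second oxygen, drawn double, outside the ring.

Now the right-hand side. Two bonds break, C3-S2 and C5-O4, and the ring is gone. The carbon chain comes away as the diene `[CH2:3]=[CH:9]/[CH:6]=[CH:5]\CC(C)C`, with the isobutyl side chain on C5, and S2 leaves with O4 and its other oxygen as sulfur dioxide, `O=[S:2]=[O:4]`. In the drawing, C9-C6 drops to a single bond; C6-C5 rises to a double bond; C3-C9 rises to a double bond; O4-S2 rises to a double bond. In the calculation the reacting atoms at the transition state form a ring of six atoms, and the shape is endo.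

A chemist planning to make this diene wants to know three things: how high the barrier is, where the transition state lies, and how the two breaking bonds behave. Two kinds of number matter from here on, energies and bond orders. Barriers are counted from the minimum at the reactant end of the path; unless something else is named they are given in electronic energy, in the gas phase, at B3LYP-D3(BJ)/def2-SVP. Charges are IAO charges and bond orders are Wiberg bond orders in the IAO basis.

The bonds to watch along the path are C3-S2 and C5-O4. 1% into the stretch of the path in which the bonds change, the electronic energy at B3LYP-D3(BJ)/def2-SVP in the gas phase stands at 4.2 kcal/mol above the minimum at the reactant end of the path; C3-S2 is 1.90 Å long (bond order 0.79), C5-O4 is 1.47 Å long (0.89).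

How high is the barrier to losing sulfur dioxide? The calculation gives a barrier in electronic energy above the minimum at the reactant end of the path at B3LYP-D3(BJ)/def2-SVP in the gas phase that comes to 21.8 kcal/mol. Beside it stands a barrier in electronic energy above the minimum at the reactant end of the path at ωB97M-V/def2-TZVP//B3LYP-D3(BJ)/def2-SVP in the gas phase that comes to 27.4 kcal/mol.

Where on the path does the transition state lie? The transition state lies at 48% of the stretch of the path in which the bonds change. Judged by how far the bond changes have come at the transition state, 58% on average (under 40% early, over 60% late), the transition state is central; the per cent of the stretch says where it lies on the way, which is another measure.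

Do C5-O4 and C3-S2 change one after the other, or together? Along the path C5-O4 and C3-S2 change together. C5-O4 reaches half of its change at 42% of the stretch of the path in which the bonds change; C3-S2 reaches half of its change at 43% of that stretch. The path runs in one stage.

Now look again at C3-S2 and C5-O4. 75% into the stretch of the path in which the bonds change, the electronic energy at B3LYP-D3(BJ)/def2-SVP in the gas phase stands at 16.7 kcal/mol above the minimum at the reactant end of the path; C3-S2 is 2.55 Å long (bond order 0.17), C5-O4 is 2.36 Å long (0.10). At 75% of that stretch the path is not yet at its end: the energy there lies 8.3 kcal/mol above the minimum at the product end of the path. The calculation gives a reaction energy of 8.4 kcal/mol in electronic energy between the minima at the two ends of the path at B3LYP-D3(BJ)/def2-SVP in the gas phase.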